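Two bonds have to be broken in `C[C@@H:6]1[C:3](c2ccc(Cl)cc2)=[CH:4][CH2:8][S:2]1(=O)=O>>C/[CH:6]=[C:3](\c1ccc(Cl)cc1)[CH:4]=[CH2:8].O=[S:2]=O`: C6-S2 and C8-S2. No bond has to be made between atoms that start apart. The step drawn here, read from left to right, is a cheletropic loss of sulfur dioxide from a 3-sulfolene to a diene.

The reactant's ring has five atoms, S2, C6, C3, C4 and C8; C6 carries the methyl group, C3 the para-chlorophenyl group, and S2 its two oxygens. With C6-S2 and C8-S2 broken, S2 departs with those oxygens as sulfur dioxide, and the four ring carbons remain as an open chain. In the drawn diene, C6-C3 rises to a double bond, C4-C8 rises to a double bond, and C3-C4 drops to a single bond.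

The saddle point and the minima on both sides of it were optimised at B3LYP-D3(BJ)/def2-SVP in gas phase, and every other level named below is a single point on those structures. Two questions are open. How high does the saddle point stand above the reactant? And how far does that figure differ from level to level on the same structures? Barriers are counted from the reactant at its lowest located minimum; unless something else is named they are given in electronic energy, in the gas phase, at B3LYP-D3(BJ)/def2-SVP.

Take the shifts now, level by level. In electronic energy in the gas phase, the change from B3LYP-D3(BJ)/def2-SVP to B3LYP/6-31G(d)//B3LYP-D3(BJ)/def2-SVP raises the barrier, counted from the reactant at its lowest located minimum, by 3.0 kcal/mol. Its partner on the same basis set comes next: in electronic energy in the gas phase, the change from B3LYP-D3(BJ)/def2-SVP to B3LYP-D3(BJ)/6-31G(d)//B3LYP-D3(BJ)/def2-SVP raises the barrier, counted from the reactant at its lowest located minimum, by 2.6 kcal/mol. Turning to a second family of levels, in electronic energy in the gas phase, the change from B3LYP-D3(BJ)/def2-SVP to M06-2X/6-311+G(d,p)//B3LYP-D3(BJ)/def2-SVP raises the barrier, counted from the reactant at its lowest located minimum, by 7.2 kcal/mol. The companion level of that family stands beside it: in electronic energy in the gas phase, the change from B3LYP-D3(BJ)/def2-SVP to M06-2X/6-31G(d)//B3LYP-D3(BJ)/def2-SVP raises the barrier, counted from the reactant at its lowest located minimum, by 9.5 kcal/mol. The group closes with a third name: in electronic energy in the gas phase, the change from B3LYP-D3(BJ)/def2-SVP to PBE0-D3(BJ)/def2-SVP//B3LYP-D3(BJ)/def2-SVP raises the barrier, counted from the reactant at its lowest located minimum, by 6.9 kcal/mol.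

What, then, are the barriers themselves? Keeping the structures of the saddle point and of the minima on both sides as B3LYP-D3(BJ)/def2-SVP gave them, the barrier in electronic energy above the reactant at its lowest located minimum in the gas phase is 20.2 kcal/mol at B3LYP-D3(BJ)/def2-SVP, 23.2 kcal/mol at B3LYP/6-31G(d), 22.8 kcal/mol at B3LYP-D3(BJ)/6-31G(d), 27.4 kcal/mol at M06-2X/6-311+G(d,p), 29.7 kcal/mol at M06-2X/6-31G(d) and 27.1 kcal/mol at PBE0-D3(BJ)/def2-SVP.

What energy separates the two sides of the step? The calculation puts it at a reaction energy of 10.6 kcal/mol in electronic energy between the separate, relaxed molecules of the two sides at B3LYP-D3(BJ)/def2-SVP in the gas phase. The same order of levels begins with a reaction energy of 6.2 kcal/mol in electronic energy between the separate, relaxed molecules of the two sides at B3LYP/6-31G(d)//B3LYP-D3(BJ)/def2-SVP in the gas phase, and next comes a reaction energy of 13.6 kcal/mol in electronic energy between the separate, relaxed molecules of the two sides at B3LYP-D3(BJ)/6-31G(d)//B3LYP-D3(BJ)/def2-SVP in the gas phase. The pair from the second family consists of a reaction energy of 15.0 kcal/mol in electronic energy between the separate, relaxed molecules of the two sides at M06-2X/6-311+G(d,p)//B3LYP-D3(BJ)/def2-SVP in the gas phase and a reaction energy of 17.5 kcal/mol in electronic energy between the separate, relaxed molecules of the two sides at M06-2X/6-31G(d)//B3LYP-D3(BJ)/def2-SVP in the gas phase. The series closes with a reaction energy of 21.6 kcal/mol in electronic energy between the separate, relaxed molecules of the two sides at PBE0-D3(BJ)/def2-SVP//B3LYP-D3(BJ)/def2-SVP in the gas phase.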